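You have a drawing on the board: `O[CH2:14][CH2:2][CH2:8][CH:12]=[O:1]>>[O+:1]#[C-:12].O[CH3:14].[CH2:8]=[CH2:2]` is the first reaction of the pair we take today. Begin with its named atoms, one at a time, and say what each is in the molecule on the left. The chain holds four carbons, with a hydroxyl group at one end and an aldehyde group at the other, so you are looking at a hydroxy aldehyde, butanal with a hydroxyl group on its terminal carbon. C14 is the methylene carbon that carries the hydroxyl group. C2 is the next methylene along the chain, joined to C14 on one side and to C8 on the other. C8 is the third methylene, the one beside the aldehyde group, joined to C2 and C12. C12 is the aldehyde carbon: it holds C8, the hydrogen H12 and, by a double bond, the oxygen O1. H12 is therefore the aldehyde hydrogen and O1 the carbonyl oxygen. The hydroxyl oxygen carries no label, and neither do the hydrogens on the three methylene carbons.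

Now read the right side of the drawing. It holds three separate molecules: carbon monoxide, methanol and ethene. Where did each come from? Carbon monoxide is C12 and O1, and C12-O1, a double bond in the aldehyde, stands there as a triple bond. The drawing writes it with a formal plus charge on O1 and a formal minus charge on C12. Ethene is C8 and C2, and C2-C8 rises to a double bond. Methanol is C14 with its hydroxyl group, and it now has a third hydrogen, which is the former H12. The hydroxyl group itself comes through untouched: its oxygen stays on C14 and keeps its hydrogen.

Three bonds break to get there: C12-H12, which frees the aldehyde hydrogen from its carbon; C14-C2, which cuts the hydroxyl-bearing carbon off the chain; and C8-C12, which cuts the aldehyde carbon off at the other end. One bond forms: C14-H12. So H12 travels from one end of the chain to the other, from C12 to C14, and the two methylene carbons in the middle leave as a unit. The chain of four carbons ends as three fragments: one carbon, two carbons, one carbon. Now trace the bonds that change and you get a closed path: H12 to C12, C12 to C8, C8 to C2, C2 to C14, C14 to H12. Five of the six named atoms stand on it, and at the transition state those five form a ring. O1 is the one outside, and C12-O1 is the bond that changes outside that ring.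

`C=[C:10](C)[CH:3](C)[NH:11][CH:5]=O>>[H]/[N:11]=[CH:3]/C.C=[C:10](C)[CH:5]=O` is the second reaction. Its named atoms number four. C10 is an alkene carbon: it carries a methyl group, a double bond to a methylene end, and a single bond to C3. C3 is a saturated carbon with a methyl group, one hydrogen, C10 and N11 on it. N11 is the nitrogen of an amide; it carries one hydrogen and joins C3 to C5. C5 is the formyl carbon, with its hydrogen and a double bond to an oxygen that has no label. Read as a whole, the left side is a formamide whose nitrogen bears a branched chain with an alkene in it.

On the right stand two molecules. One is ethanimine: C3 with its methyl group and its hydrogen, double bonded to N11, which keeps its hydrogen. The other is methacrolein: C10 with its methyl group and its methylene end, now joined to C5, which still bears its hydrogen and its oxygen. An aldehyde group has appeared on the alkene carbon.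

Which bonds change? C10-C5 forms, a new carbon-carbon bond. C10-C3 breaks and C5-N11 breaks. C3-N11 rises to a double bond. So the formyl group moves from N11 to C10, and C3 and N11 leave as the imine. Every hydrogen on the left stays on the atom that held it. These four bonds make a closed path: C10 to C3, C3 to N11, N11 to C5, C5 to C10. At the transition state the reacting atoms form a ring of four atoms, and every bond that changes is an edge of it.

Now compare the two drawings. Each left side is one open-chain molecule with a carbonyl group in it. In each reaction one bond forms, and a single bond between two heavy atoms ends as a double bond. The differences are just as plain. The first reaction ends in three molecules, the second reaction in two. The first reaction breaks three bonds, the second reaction two. The new bond of the first reaction joins a carbon to a hydrogen; the new bond of the second reaction joins carbon to carbon. Count the heavy atoms: six in the hydroxy aldehyde, eight in the formamide. The hydroxy aldehyde has two oxygens; the formamide has one oxygen and one nitrogen.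

Lay the two drawings side by side and count again, and you find that one or more of the bonds that form or break in the first reaction end at a hydrogen atom, in the second reaction none does; both start from one molecule and end as more than one; the two are paired because their electronic barriers lie within 5.0 kcal/mol, their heavy atoms within three, they share no molecule and are not of one class.

Hold on to the two closed paths you traced, five named atoms in the one drawing and four in the other. All barriers here stand at ωB97M-V/def2-TZVP on geometries from B3LYP-D3(BJ)/def2-SVP in the gas phase; each barrier is counted from the minimum at the reactant end of the path. Zero-point and thermal terms come from a frequency calculation at B3LYP-D3(BJ)/def2-SVP, at 298.15 K. The first reaction's barrier in kcal/mol: electronic energy 96.9; with zero-point energy 91.4; enthalpy 91.7; free energy (harmonic, 1 atm) 91.3; free energy (low modes after Grimme, 1 M) 91.1. For the second reaction, in kcal/mol: 95.2 in electronic energy, 92.2 with zero-point energy, 91.9 as an enthalpy, 93.3 as a free energy (harmonic, 1 atm), 92.8 as a free energy (low modes after Grimme, 1 M).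

Look once more at the left side of each drawing: one molecule stands there. A move of the standard state from 1 atm to 1 M changes neither free-energy barrier: one species goes in and one saddle point comes out in each reaction. The low modes' treatment after Grimme moves the first reaction's barrier by -0.2 and the second's by -0.5 kcal/mol in the last step, apart from the standard state.

In electronic energy the first reaction's barrier is the higher by 1.7 kcal/mol; in free energy (low modes after Grimme, 1 M) the second reaction's is, by 1.7 kcal/mol: the order has turned round. Step by step, the first reaction's barrier less the second's changes by -2.5 with zero-point energy, by +0.6 on the way to enthalpy, by -1.8 on the way to free energy and by +0.3 kcal/mol in the last step: together -3.4 kcal/mol, from +1.7 kcal/mol in electronic energy to -1.7 kcal/mol in free energy (low modes after Grimme, 1 M); a plus raises the first reaction's barrier against the second's. No other step moves the gap as far as zero-point energy does; in 81 of every 100 pairs of this kind (a hydrogen at the changing bonds in one reaction alone; both from one molecule to more than one) drawn as this one is, computed alike, in which one step leads at all, the same step leads; the parts of zero-point energy and of the step to enthalpy have opposite signs. Adding zero-point energy moves the first reaction's barrier by -5.5 and the second reaction's by -3.0 kcal/mol: the first reaction's step is the lower by 2.5 kcal/mol.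

In the hydroxy aldehyde, C12-H12 sits at the aldehyde end of the chain, on the carbon that also carries O1. The first reaction has eight modes above 2,500 cm-1 in the reactant and seven at the saddle point; the second has eleven and eleven; in both the first count equals the number of bonds to hydrogen atoms; C12-H12, the one bond to hydrogen that breaks in the first reaction, stands beside one such mode that is missing at its saddle point; the second reaction has no bond to hydrogen that breaks and keeps every such mode.

Sort each molecule's motions into stretches of bonds to hydrogen and everything else, and you find that of the two zero-point steps the modes above 2,500 cm-1 give -3.4 in the first reaction and -0.1 kcal/mol in the second, 3.3 kcal/mol apart, the lower in the first reaction; all other modes together give -2.1 in the first and -2.9 kcal/mol in the second.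

Within the pair on your board, as in 82 of 100 pairs of this kind, the reaction with a hydrogen among the atoms whose bonds form or break has the lower zero-point step; this share is counted over all pairs of the kind, and asks only which zero-point step is the lower. The modes above 2,500 cm-1 are the stretches of the bonds to hydrogen; in the first reaction the hydrogen whose bond breaks has no such stretch at the saddle point, and that stretch's zero-point energy comes off the barrier; all other modes together take back 0.8 kcal/mol of the 3.3 kcal/mol that the modes above 2,500 cm-1 put between the two zero-point steps.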